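Bonds to account for in `N#Cc1cccc([C@@H:6]2[CH2:5][C:8](=O)[O:1]2)c1>>N#Cc1cccc([CH:6]=[CH2:5])c1.O=[C:8]=[O:1]`: C5-C8 breaks and C6-O1 breaks. The partner reaction is `O=[C:8]1[CH2:5][C@H:6](c2ccncc2)[O:1]1>>O=[C:8]=[O:1].c1cc([CH:6]=[CH2:5])ccn1`, where the same two bonds break. Each reactant holds a four-membered ring, and each ends up as a substituted alkene plus carbon dioxide. Along the way C5-C6 rises to a double bond and O1-C8 rises to a double bond.

The one change is the group on C6: 3-cyanophenyl in one member, with the cyano group meta to C6, and 4-pyridyl in the other, with the ring nitrogen para to C6. Everything else is identical. The change therefore sits directly on a reacting atom: C6 is one end of C6-O1, the bond that is lost there. C5 and O1 are its neighbours in the ring, and C8 is bonded to both of those.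

Open questions for later me: what does swapping the group on C6 do to the barrier? Does the bond at C6 respond differently from the bond between C5 and C8? Does the end of the step move at all?

Barrier next. What follows is electronic energy at ωB97M-V/def2-TZVP on geometries from B3LYP-D3(BJ)/def2-SVP in the gas phase wherever nothing else is named, with each barrier counted from the reactant at its lowest located minimum. Going across the pair, from the 4-pyridyl member to the 3-cyanophenyl member the barrier in electronic energy above the reactant at its lowest located minimum at ωB97M-V/def2-TZVP//B3LYP-D3(BJ)/def2-SVP in the gas phase goes down by 1.1 kcal/mol, from 42.0 kcal/mol to 40.9 kcal/mol.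

Now the saddle points, member by member. The bond orders are of Wiberg's kind, in the IAO basis, at B3LYP-D3(BJ)/def2-SVP. The group stands on C6. The bond to ask about now is C6-O1, set against C5-C8. How do the two compare in the 3-cyanophenyl member? C6-O1 is further along than C5-C8 at the transition state of the 3-cyanophenyl member. And in the 4-pyridyl member? C6-O1 is further along than C5-C8 at the transition state of the 4-pyridyl member.

How far has each breaking bond come, and how evenly do they go? The two members are about the same in the mean share of their change in bond order that the two breaking bonds have made, the share of its change in bond order that C5-C8 has made, the share of its change in bond order that C6-O1 has made and the synchronicity, all at the transition state. Where on the path does the saddle point sit? The calculation has an answer for the pair: the transition state is central in both members.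

Where does the step end? The reaction energy in electronic energy between the separate, relaxed molecules of the two sides at ωB97M-V/def2-TZVP//B3LYP-D3(BJ)/def2-SVP in the gas phase for the 4-pyridyl member, -10.2 kcal/mol, and that for the 3-cyanophenyl member, -10.3 kcal/mol, are about the same. Finally, the two barriers again: the barrier in electronic energy above the reactant at its lowest located minimum at B3LYP-D3(BJ)/def2-SVP in the gas phase for the 4-pyridyl member, 35.2 kcal/mol, and that for the 3-cyanophenyl member, 34.2 kcal/mol, are about the same.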